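What we have on the board is a cross-conjugated diene: a terminal methylene carbon double-bonded to a carbon that carries a primary carboxamide group and an amino-substituted propenyl arm.

`C=[C:8]([C:5](N)=O)/[C:6](N)=[CH:3]\C>>C=[C:8]=[C:6](N)[C@@H:3](C)[C:5](N)=O`

In the product the carboxamide group sits on the carbon that bears the methyl group, and an allene runs from the methylene end to the amino-bearing carbon. As drawn, C5-C3 forms and C5-C8 breaks, and the reacting atoms form a ring of four atoms at the transition state.

In the order reactant end of the path, transition state, product end, the bonds that change have these Wiberg orders (IAO basis, at B3LYP-D3(BJ)/def2-SVP): C5-C3 0.01, 0.75, 0.93; C5-C8 0.96, 0.72, 0.00; C6-C8 1.01, 1.16, 1.77; C6-C3 1.72, 1.03, 0.97.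

C5 is the carbonyl carbon of the migrating carboxamide group, C8 the carbon it leaves and C3 the methyl-bearing carbon where it arrives; the calculation finds that at the transition state C5-C3, which forms, has gone through 80% of its change in bond order, the most among the bonds that form or break, and C5-C8, which breaks, through 25%, the least.

The synchronicity at the transition state is 0.48: it is counted only over the bonds that form or break (C5-C3 and C5-C8), not over those that only change their order, and 1 would mean that all of them have gone through the same share of their change in bond order.

C5-C8 makes up 58% of the stretching of the two forming and breaking bonds in the transition state's imaginary mode (403i cm-1): the largest share.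

Again reactant end, transition state, product end of the path: the labelled atoms' IAO charges, at B3LYP-D3(BJ)/def2-SVP, in e: C5 0.42, 0.38, 0.43; C8 -0.07, -0.09, -0.09; C6 0.10, 0.25, 0.07; C3 -0.24, -0.19, -0.14.

C6 is the carbon that holds the amino group, and it stands between C8 and C3 in the chain, opposite the carbonyl carbon in the four-atom ring; of the three places it is at the transition state that C6 is most positive: by 0.15 e against the reactant end of the path, by 0.18 e against the product end.

Added up over the changing bonds that end at one atom, the Wiberg orders at the reactant end of the path, at the transition state and at the product end come to: C6 (C6-C8 and C6-C3): 2.73, 2.19, 2.74, lowest at the transition state.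

Where a labelled carbon or hydrogen atom with two or more changing bonds is more positive at the transition state than at either end of the path, the sum of these bonds' orders is lowest at the transition state, by 0.10 or more against both ends, in 84 of every 100 such atoms in the steps computed for this set as this one was, neither lowest nor highest by that much in 15, and highest in 1; C6 belongs to the 84 with the lowest sum at the transition state.

For the walk of the carboxamide group from C8 to C3 we get a barrier in electronic energy above the minimum at the reactant end of the path at ωB97M-V/def2-TZVP//B3LYP-D3(BJ)/def2-SVP in the gas phase that comes to 70.0 kcal/mol.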